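The forecaster saw these structures and no number: `[NH+:1]1([C@](OCC(F)(F)F)([C@H](Cc2ccccc2)C[C@@H](Cc2ccccc2)C(N)=O)[O-:5])CCCC1.c1ccc[nH:8][c:3]1=[O:4]>>c1cccc(c1)C[C@@H]([C@]([OH:5])([N:1]1CCCC1)OCC(F)(F)F)C[C@@H](Cc1ccccc1)C(N)=O.[n:8]1cccc[c:3]1[OH:4]`. The forecaster thought first of the charges on the adduct. It reasoned that separated charges should make this species very unstable in the gas phase. The forecaster judged that the trifluoroethoxy group should temper the basicity of O5 only slightly. It argued that O5 should be a far stronger base than the pyridone nitrogen. The forecaster expected a strongly downhill step, since the charge separation would disappear. It concluded that such a step should have a low barrier. That barrier should be mainly the cost of tightening the cyclic arrangement and moving the two protons in a coordinated way.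

What of the two protons? The forecaster reasoned that the alkoxide would be the strongest driving force. It expected N8-H8 to be appreciably stretched at the transition state, with H8 short of the midpoint. The forecaster reasoned that negative charge building on the pyridone would make O4 more basic. It pictured H1 closer to N1 and expected H1-O4 to be a short contact rather than a developed bond.

Those are expectations, and each needs testing. The drawing settles only which bonds change: O5-H8 and H1-O4 form, while N1-H1 and N8-H8 break. What happens here is a proton relay through 2-pyridone which converts a zwitterionic tetrahedral adduct into the neutral form.

What must be known before any energy can be weighed? Where the numbers come from. The energies and coordinates were produced by OrbMol v2, which is a neural network potential. Gas-phase electronic energy is meant, measured from the minimum on the reactant side; at the reactant end the molecules lie together as one complex.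

How high does the barrier lie? The computation shows a barrier of 4.8 kcal/mol. The blind guess of 2.5 kcal/mol for the barrier lies 2.3 kcal/mol under the calculated value. The barrier is counted from a single conformer and arrangement of the partners, and a lower one may exist.

Where does H8 stand? In the reactant the optimised structure shows N8-H8 of length 1.05 Å at the path's reactant end, and the transition state has N8-H8 of length 1.35 Å at the saddle point. The forecast of 1.25 Å for N8-H8 is 0.10 Å shorter than the calculated value.

And on the receiving oxygen? The transition state has O5-H8 measuring 1.15 Å in the transition structure, and the product has O5-H8 measuring 0.99 Å at the product end of the path. At the saddle point H8 is already closer to O5 than to N8, so the guess that it would be short of the midpoint did not hold.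

What about H1 on its nitrogen? The reactant has N1-H1 measuring 1.05 Å at the start of the path, and the transition state has an N1-H1 distance of 1.13 Å at the saddle point.

How far has each bond changed at that saddle point? Bond orders are of Wiberg's kind, by GFN2-xTB. The saddle point shows N8-H8 with a bond order of 0.35 in the transition structure and O5-H8 with a bond order of 0.51. For the other proton it shows N1-H1 with a bond order of 0.63 and H1-O4 with a bond order of 0.25. In the pyridone, the transition state has O4-C3 with a bond order of 1.36.

One length remains open. The product has H1-O4 at 1.01 Å at the product end of the path, and the transition state has an H1-O4 distance of 1.40 Å at the saddle point. The guess of 1.45 Å for H1-O4 is 0.05 Å longer than the calculated value. The potential was built to copy ωB97M-V with def2-TZVPD. To agree with DFT on like steps, the energy of the saddle point was lowered by three tenths of a kcal/mol. Electronic energies contain no zero-point energy, and a hydrogen moves in this step.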